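The forecaster could see the structures, the bonds that change, the level and the medium, but it could see no number of the calculation. The reaction as drawn is `C(=O)([C@@H]([N:6]([C@@H](CCc1ccccc1)C(=O)N)CCC[CH2:4][Br:9])C)N1CCC[C@H]1C(=O)O>>[C@H](CCc1ccccc1)(C(=O)N)[N+:6]1(CCC[CH2:4]1)[C@H](C(N1CCC[C@H]1C(O)=O)=O)C.[Br-:9]`. In kind, the step is a ring closure in which an amine displaces bromide from its own chain.

In the reactant, N6 is a tertiary amine nitrogen with three carbon substituents. One is a chain of four carbons whose terminal carbon, C4, bears Br9. The second is a carbon with a methyl group and a carbonyl group, and that carbonyl group is joined as an amide to the nitrogen of a pyrrolidine ring bearing a carboxylic acid. The third is a carbon with a primary amide group and a phenylethyl chain. N6-C4 forms and C4-Br9 breaks. The drawn product has a five-membered ring of one nitrogen and four carbons, and that nitrogen has a formal positive charge. Bromide is the second product.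

The forecaster reasoned that a neutral molecule must separate charge here, which should make the step costly. It reasoned that the short tether should lower that cost, and that the field of the forming ammonium centre should hold the departing bromide. The forecaster thought that the primary amide group and the carboxylic acid might also help to hold the bromide. The forecaster judged that the carbonyl groups next to N6 should make it a weaker nucleophile. The forecaster argued that quaternising N6 should bring a further penalty. The forecaster concluded that these opposing influences should fix one value for the barrier. The forecaster expected C4-Br9 to be strongly stretched at the transition state, with the leaving group largely ionised. It reasoned that the tether and the demand for charge should bring N6 in close, so that N6-C4 should be well developed.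

The source of the geometries and energies is OrbMol v2, a neural network potential. For the energies below, the zero is the path's first minimum, with gas-phase electronic energy, unless said otherwise. How high is the climb? The calculation assigns the step a barrier that comes to 20.5 kcal/mol. The blind guess of 28.0 kcal/mol for the barrier came out 7.5 kcal/mol too high. The step also has a -12.0 kcal/mol reaction energy from start to end of the path, with the products together as an ion pair. A single starting conformer underlies the barrier.

Now the two changing bonds. For these, GFN2-xTB supplied the bond orders, of Wiberg's kind. The saddle point carries a bond order of 0.28 for N6-C4 at the saddle point and a bond order of 0.57 for C4-Br9. The reactant has C4-Br9 measuring 1.96 Å at the reactant end of the path, and the optimised saddle point shows a C4-Br9 separation of 2.46 Å at the saddle. The forecast of 2.60 Å for C4-Br9 came out 0.14 Å too long. The product has N6-C4 measuring 1.54 Å in the path's last minimum, and the saddle point shows N6-C4 of length 2.16 Å in the transition state. The guess of 2.10 Å for N6-C4 turned out 0.06 Å too short. The potential imitates ωB97M-V in def2-TZVPD.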